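I start with what is drawn. The reactant is `C#[C:3][C:5](C)(O)[N:4]=[C:2]=O`. C5 carries four things: a methyl group, a hydroxyl group, the ethynyl carbon C3 and the nitrogen N4. N4 is the nitrogen of an isocyanate group, and C2 is that group's middle carbon, with its oxygen on the other side. The product is `C#[C:3][C:2](=O)/[N:4]=[C:5](\C)O`. There C3 sits on C2, which is now a carbonyl carbon, and C5 keeps its methyl and hydroxyl groups.

I list the bonds. C2-C3 forms. C5-C3 breaks. C5-N4 rises to a double bond. C2-N4 drops to a single bond. The ethynyl group therefore moves from C5 to C2, across N4. The reacting atoms C3, C5, N4 and C2 form a ring of four atoms at the transition state.

What would one expect from this alone? The forecaster reasoned that C2 should attract the ethynyl carbon as an electrophilic centre. It thought that the hydroxyl group and N4 would steady positive charge on C5 as the old bond stretches. The forecaster expected the new contact at C2 to shorten first, and it expected the rupture at C5 to trail and finish past the saddle point. The forecaster concluded that the transition state would be central. It reasoned that the lag between the two events would split the path into two recognisable stages. The forecaster thought the four-membered arrangement and the loss of the cumulated double bonds would cost energy, but it expected the groups on C5 to keep the climb within reach.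

Now I walk the path. I need conventions before any number. On energies: barriers are counted from the minimum at the reactant end of the path; unless something else is named they are given in electronic energy, in the gas phase, at B3LYP-D3(BJ)/def2-SVP. On the bonds: by bond order is meant the Wiberg bond order in the IAO basis, by charge the IAO charge.

I pick a point on the way up and look at the two bonds to C3. In the calculation, 25% into the stretch of the path in which the bonds change, the electronic energy at B3LYP-D3(BJ)/def2-SVP in the gas phase stands at 39.3 kcal/mol above the minimum at the reactant end of the path; C2-C3 is 2.04 Å long (bond order 0.19), C5-C3 is 1.72 Å long (0.79).

Where is the top? The path's own summit comes out as a 53.6 kcal/mol barrier in electronic energy above the minimum at the reactant end of the path at B3LYP-D3(BJ)/def2-SVP in the gas phase. A second method on the same geometry gives a 55.0 kcal/mol barrier in electronic energy above the minimum at the reactant end of the path at ωB97M-V/def2-TZVP//B3LYP-D3(BJ)/def2-SVP in the gas phase. On the height, then: the blind forecast of 32.0 kcal/mol for the barrier in electronic energy above the minimum at the reactant end of the path at B3LYP-D3(BJ)/def2-SVP in the gas phase came out 21.6 kcal/mol too low.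

Next I ask where that summit sits among the bond changes. The blind forecast that the transition state would be central holds: judged by how far the bond changes have come, the transition state is central.

Then I go to the product end and look at the same two bonds again. The computed path shows that 98% into the stretch of the path in which the bonds change, the electronic energy at B3LYP-D3(BJ)/def2-SVP in the gas phase stands at 28.4 kcal/mol above the minimum at the reactant end of the path; C2-C3 is 1.53 Å long (bond order 0.95), C5-C3 is 2.30 Å long (0.05).

Which of the two bonds to C3 moves ahead of the other? As for the sequence, the blind forecast that C2-C3 would change before C5-C3 along the path stays open: the calculation does not settle it.

One question is left, the number of stages. Regarding the shape of the path, the forecast that the path would run in two stages does not hold: along the path the bonds change in one stage.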